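Bonds to make and break in `CCO[C@:1]1(C)[CH:9]=[CH:4][O:7]1>>CCO/[C:1](C)=[CH:9]/[CH:4]=[O:7]`: O7-C1 breaks, and O7-C4, C9-C1 and C4-C9 each change bond order. The step drawn here, read from left to right, is a four-electron ring opening of a 2H-oxete.

The reactant is a ring of four atoms: C1, C9, C4 and O7, so three carbons and one oxygen. Going round it, C1 is joined to C9 by a single bond, C9 to C4 by a double bond, C4 to O7 by a single bond, and O7 back to C1 by a single bond. C9 and C4 each carry one hydrogen and nothing else outside the ring. C1 is the one saturated ring carbon, and it holds all the substitution: an ethoxy group, attached through its oxygen, and a methyl group. With O7 and C9 that gives C1 four different neighbours, and it is drawn as a stereocentre with a set configuration. C1 therefore bears two oxygens, O7 in the ring and the ethoxy oxygen outside it.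

Now the changes. O7-C1 is the one bond lost, and no pair of atoms that starts apart ends up bonded. Losing O7-C1 leaves an open chain running C1, C9, C4, O7. C9-C1 rises to a double bond. C4-C9 drops to a single bond. O7-C4 rises to a double bond. The ethoxy and methyl groups stay on C1, and the hydrogens stay on C9 and C4.

New in the product: an aldehyde group at C4, with O7 as its terminal oxygen, and a C9-C1 double bond drawn with the ethoxy oxygen and C4 on opposite sides. C1 is no longer a stereocentre.

Both barriers count from the reactant at its lowest located minimum, at B3LYP-D3(BJ)/def2-SVP, with geometries and harmonic frequencies of that level, as an ideal gas at 298.15 K and 1 atm; in this class one molecule passes through the saddle point. The Gibbs free energy of activation is the electronic barrier plus the changes in zero-point energy and thermal enthalpy, plus the entropy term, which is minus the temperature times the change in entropy. A correction of -0.8 kcal/mol leads from 8.9 kcal/mol in electronic energy to 8.1 kcal/mol in free energy. 212 reactions counted for the class: a median correction of -1.9 kcal/mol, four in five between -2.6 kcal/mol and -1.0 kcal/mol; here it lies over that range. A margin of 0.9 kcal/mol around the electronic barrier less 1.9 kcal/mol took in at least four in five of these reactions: keep it for a further reaction. What the median correction gives here, 7.0 kcal/mol, misses the computed 8.1 kcal/mol by 1.1 kcal/mol: outside the margin.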